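Start with what sits on the reacting atoms in `C[S:3][O:8][CH2:5][C:7]#[C:1]C(F)(F)C(F)(F)F>>C[S@@:3](=[O:8])[C:1](C(F)(F)C(F)(F)F)=[C:7]=[CH2:5]`: a methyl group on S3, a pentafluoroethyl group on C1, two hydrogens on C5, and nothing beyond the chain itself on C7 and O8.

The step drawn here, read from left to right, is a [2,3]-sigmatropic rearrangement of a propargylic sulfenate to an allenyl sulfoxide.

The reactant is an open chain: S3 is bonded to O8, O8 to the methylene carbon C5, C5 to C7, and C7 is joined to C1 by a triple bond. Sulfur here is divalent, with just the methyl group and O8 as neighbours. At the saddle point the reacting atoms form a ring of five atoms. C1-S3 forms and C5-O8 breaks. C7-C5 rises to a double bond, O8-S3 rises to a double bond, and C1-C7 drops from a triple to a double bond. New in the product is a cumulated chain running from C1 through C7 to a terminal methylene at C5, with C1 bearing S3 beside the pentafluoroethyl group, and S3 bearing doubly bonded O8 beside its methyl group.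

Geometries from B3LYP-D3(BJ)/def2-SVP; on them electronic energies in the gas phase, barriers from the reactant at its lowest located minimum.

-2.9 kcal/mol: by so much this step's barrier moves from B3LYP-D3(BJ)/def2-SVP, 17.7 kcal/mol, to ωB97M-V/def2-TZVP, 14.8 kcal/mol.

Computed alike, 138 steps of its class show a median move of +1.5 kcal/mol; the middle eight tenths reach from -0.5 kcal/mol to +4.0 kcal/mol: this step lies under the lower end of that span.

Here the allowance outweighs the class's median move, +1.5 kcal/mol; for a next step computed alike, put the ωB97M-V/def2-TZVP barrier at the B3LYP-D3(BJ)/def2-SVP barrier plus the class's median, allowance 2.5 kcal/mol: eight of ten or more of the counted steps lay inside.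

With nothing added this step's barriers at B3LYP-D3(BJ)/def2-SVP and at ωB97M-V/def2-TZVP lie 2.9 kcal/mol apart; the class's median added gives a sum of 19.2 kcal/mol, 4.4 kcal/mol away: outside the allowance; for this one step adding the median widens the miss.

None of the 138 steps counted is this step.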